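A methyl group and an aryl group sit on the tetrazole ring, and the drawing of the step puts each in its place: `C[c:3]1[n:6][n:5][n:8](-c2ccc(-c3c(F)c(F)c(F)c(F)c3F)cc2)[n:7]1>>C[C:3]#[N+:7][N-:8]c1ccc(-c2c(F)c(F)c(F)c(F)c2F)cc1.[N:6]#[N:5]`. The methyl group is on C3, between N6 and N7. The aryl group is on N8, next to N5 and N7; it is a phenyl ring that carries a pentafluorophenyl group at the para position. The ring itself has five members, one carbon and four nitrogens.

The step drawn here, read from left to right, is a loss of dinitrogen from a 2,5-disubstituted tetrazole to a nitrile imine. Two bonds break, C3-N6 and N8-N5. That frees N5 and N6 as dinitrogen, and the methyl-bearing carbon stays attached through N7 to the nitrogen that holds the aryl group. In the product as drawn, C3-N7 is a triple bond, with a formal plus on N7 and a formal minus on N8.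

The saddle point and the minima on both sides were optimised at B3LYP-D3(BJ)/def2-SVP, and every other level here is a single point on those geometries. How high is the barrier for this ring opening, and how much does that number depend on the level? Barriers are counted from the minimum at the reactant end of the path; unless something else is named they are given in electronic energy, in the gas phase, at B3LYP-D3(BJ)/def2-SVP. The calculation puts the saddle point at a barrier of 38.1 kcal/mol in electronic energy above the minimum at the reactant end of the path at B3LYP-D3(BJ)/def2-SVP in the gas phase.

Take the dispersion term off and keep the basis set. That single point has a barrier of 37.9 kcal/mol in electronic energy above the minimum at the reactant end of the path at B3LYP/def2-SVP//B3LYP-D3(BJ)/def2-SVP in the gas phase. Now put the dispersion term back and change the basis set. This single point comes to a barrier of 34.8 kcal/mol in electronic energy above the minimum at the reactant end of the path at B3LYP-D3(BJ)/def2-TZVP//B3LYP-D3(BJ)/def2-SVP in the gas phase. Return to the original basis set and change the functional. That last single point brings a barrier of 48.7 kcal/mol in electronic energy above the minimum at the reactant end of the path at ωB97X-D/def2-SVP//B3LYP-D3(BJ)/def2-SVP in the gas phase.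

Now the two ends of the path, the tetrazole on one side and the nitrile imine with dinitrogen on the other. The optimising level comes with a reaction energy in electronic energy between the minima at the two ends of the path at B3LYP-D3(BJ)/def2-SVP in the gas phase that comes to 17.2 kcal/mol. The single point with the dispersion term off has a reaction energy in electronic energy between the minima at the two ends of the path at B3LYP/def2-SVP//B3LYP-D3(BJ)/def2-SVP in the gas phase that comes to 16.2 kcal/mol. The single point with the changed basis set brings a reaction energy in electronic energy between the minima at the two ends of the path at B3LYP-D3(BJ)/def2-TZVP//B3LYP-D3(BJ)/def2-SVP in the gas phase that comes to 11.6 kcal/mol, and the one with the changed functional brings a reaction energy in electronic energy between the minima at the two ends of the path at ωB97X-D/def2-SVP//B3LYP-D3(BJ)/def2-SVP in the gas phase that comes to 24.3 kcal/mol.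

How far does each barrier stand from that of the geometry's own level? Start with the dispersion term: at B3LYP-D3(BJ)/def2-SVP, in electronic energy, the D3(BJ) dispersion term moves the barrier, counted from the minimum at the reactant end of the path, by 0.1 kcal/mol, which counts as about the same. On the basis set, in electronic energy in the gas phase, the change from B3LYP-D3(BJ)/def2-SVP to B3LYP-D3(BJ)/def2-TZVP//B3LYP-D3(BJ)/def2-SVP lowers the barrier, counted from the minimum at the reactant end of the path, by 3.3 kcal/mol. On the functional, in electronic energy in the gas phase, the change from B3LYP-D3(BJ)/def2-SVP to ωB97X-D/def2-SVP//B3LYP-D3(BJ)/def2-SVP raises the barrier, counted from the minimum at the reactant end of the path, by 10.6 kcal/mol.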